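Student: Which atoms change partners in this step, and what margin do I keep on a further step of its kind?

Tutor: Begin with the groups in the drawing, `C[N:7](C)[C:5][CH2:6]F>>C[N:7](C)/[CH:5]=[CH:6]\F`: a dimethylamino group, through N7, sits on C5, and a fluorine sits on the neighbouring C6. The step drawn here, read from left to right, is a 1,2-shift of hydrogen in a singlet carbene. The reactant is that carbene: C5 is the carbene carbon, with two substituents, N7 and C6, and no hydrogen. C6 carries the fluorine and two hydrogens, one of them H6. The product is a fluorinated alkene with the dimethylamino group at its other carbon. H6 passes from C6 to C5: the H6-C5 bond is new on the product side, and the H6-C6 bond is gone. C5-C6 rises to a double bond. Each alkene carbon carries one hydrogen, the former H6 on C5 and the other on C6. The alkene is drawn with N7 and the fluorine cis across that double bond.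

Each reaction energy is taken between the reactant and the product, each at its lowest located minimum; the energies are electronic, in the gas phase; both levels are run on one set of geometries, from B3LYP-D3(BJ)/def2-SVP. This step's reaction energy reads -28.6 kcal/mol at B3LYP-D3(BJ)/def2-SVP and -26.4 kcal/mol at B3LYP-D3(BJ)/def2-TZVP: the reaction energy shifts by +2.2 kcal/mol. Over 117 counted steps of this class, shifts run from +0.7 kcal/mol to +2.2 kcal/mol in eight cases of ten, with a median of +1.5 kcal/mol; among those counted, this step lies at the upper end of that span. For a further step in this class, its reaction energy at B3LYP-D3(BJ)/def2-SVP plus 1.5 kcal/mol stands for the one at B3LYP-D3(BJ)/def2-TZVP; the margin is 0.8 kcal/mol, as far as that span reaches from the median; the margin is on the shift between the two levels alone, not on how accurate either level is. This step by the rule: -28.6 kcal/mol plus 1.5 kcal/mol comes to -27.1 kcal/mol; the calculation at B3LYP-D3(BJ)/def2-TZVP has -26.4 kcal/mol, a gap of 0.7 kcal/mol, inside the margin.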